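Let us put the frontier orbitals on the board, once the names are settled: partner A is `C[C:5](C)=[N+:1]=[N-:8]`, which bears N1, C5 and N8, and partner B is `[CH2:3]=[C:9](C)CO`, which bears C3 and C9. The levels we need are the HOMO of partner A at -5.4 eV at B3LYP-D3(BJ)/def2-SVP and the LUMO of partner B at 0.1 eV at B3LYP-D3(BJ)/def2-SVP. Going the other way we have the HOMO of partner B at -7.0 eV at B3LYP-D3(BJ)/def2-SVP and the LUMO of partner A at -1.0 eV at B3LYP-D3(BJ)/def2-SVP. Which pairing lies closer in energy? Here the gap from the HOMO of partner B to the LUMO of partner A at B3LYP-D3(BJ)/def2-SVP, 6.0 eV, is larger than the gap from the HOMO of partner A to the LUMO of partner B at B3LYP-D3(BJ)/def2-SVP, 5.5 eV.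

Now the structures themselves. In partner A, C5 carries two methyl groups and is joined to N1, which bears the formal positive charge; N8 sits at the end with the formal negative charge. In partner B, C3 is the methylene end of the alkene, and C9 carries a methyl group and a hydroxymethyl group. The product is a five-membered ring. To get there, C5-C3 forms and N8-C9 forms. C5-N1 drops to a single bond, and C3-C9 drops to a single bond as well.

How close have the two pairs of atoms come at the saddle point? The optimised structure has 2.23 Å for C5-C3 and 2.37 Å for N8-C9 at the transition state. For scale, the ring ends with a C5-C3 distance of 1.55 Å at the product end of the path and an N8-C9 distance of 1.50 Å.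

How much bonding is there across these gaps? A word on terms: by bond order is meant the Wiberg bond order in the IAO basis, by charge the IAO charge, at B3LYP-D3(BJ)/def2-SVP. We find that C5-C3 has covered 35% of the way to its product bond order at the transition state, and that N8-C9 has covered 27% of the way to its product bond order. Where does that place the saddle point between the two ends? In the calculation the transition state is early, and the path has a single stage.

Which partner hands over electrons on the way up? By the computed charges, partner A has given up 0.08 e of charge at the transition state.

What does it cost to bend each partner into shape? We need energies now, and what follows is electronic energy at PBE0-D3(BJ)/def2-SVP on geometries from B3LYP-D3(BJ)/def2-SVP in the gas phase wherever nothing else is named, with each barrier counted from the separated molecules. Bending takes 18.0 kcal/mol of electronic energy to distort partner A into its transition-state shape at B3LYP-D3(BJ)/def2-SVP in the gas phase. The alkene side takes 7.4 kcal/mol of electronic energy to distort partner B into its transition-state shape at B3LYP-D3(BJ)/def2-SVP in the gas phase. Against these stands an electronic interaction energy of -18.3 kcal/mol between the two distorted partners at the transition state at B3LYP-D3(BJ)/def2-SVP in the gas phase.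

How high is the climb, then? The calculation gives a 6.9 kcal/mol barrier in electronic energy above the separated molecules at PBE0-D3(BJ)/def2-SVP//B3LYP-D3(BJ)/def2-SVP in the gas phase. And where does the step end? The ring closure comes with a -47.1 kcal/mol reaction energy in electronic energy between the separate, relaxed molecules of the two sides at PBE0-D3(BJ)/def2-SVP//B3LYP-D3(BJ)/def2-SVP in the gas phase.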